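`C[C:4]([CH3:6])=[C:10](C)[CH-:9][N+:2]#[C:1]c1ccccc1`

Where on the path does the saddle point lie when one methyl hydrogen, H6, has to travel from C6 all the way to C1?

The step as drawn, with labels: `C[C:4]([CH3:6])=[C:10](C)[CH-:9][N+:2]#[C:1]c1ccccc1>>C[C:4](=[CH2:6])/[C:10](C)=[CH:9]\[N:2]=[CH:1]\c1ccccc1`.

The step drawn here, read from left to right, is a [1,6] shift of hydrogen from a methyl group, cis to the dipole on the far carbon of the vinyl group, to the nitrile carbon of a C-vinyl nitrile ylide, giving a 2-azatriene.

Reading the left side: C1 carries the phenyl ring and is bonded to N2, which holds the formal plus charge. C9 holds the formal minus charge and one hydrogen, and it links N2 to C10. C10 bears one methyl group and is double-bonded to C4, and C4 bears two methyl groups, one of them C6 with H6 on it. The right side has no formal charges, C6 is now a methylene end, and C1 holds the former H6.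

One bond forms, H6-C1, and one breaks, H6-C6. Along the chain, C6-C4 rises to a double bond, C10-C9 rises to a double bond, C4-C10 drops to a single bond, and C1-N2 drops from a triple to a double bond. C9-N2 is drawn single on both sides.

Open points for later me: how long are the two bonds to H6 at the saddle point, and has one got further than the other? Does the charge on H6 change on the way? How high is the climb, and where does the step end?

A convention for the numbers: the bond orders are of Wiberg's kind, in the IAO basis and the charges are IAO charges, at B3LYP-D3(BJ)/def2-SVP.

The optimised saddle point, with a single imaginary frequency of 971i cm-1, has 1.46 Å for H6-C1 and 1.28 Å for H6-C6 at the transition state. For scale, the two ends of the path carry H6-C6 measuring 1.11 Å at the reactant end of the path and H6-C1 measuring 1.11 Å at the product end of the path.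

How far has each bond come? H6-C1 has made 39% of its change in bond order at the transition state, and H6-C6 has made 40% of its change in bond order. H6-C6 and H6-C1 are about equally far along at the transition state. On average the two forming and breaking bonds stand at 39% of their change in bond order at the transition state, and this is an early transition state. The path has a single stage.

Now the chain at that same point. Its carbon end has a bond order of 1.23 for C6-C4 at the transition state and a bond order of 1.49 for C4-C10. Its nitrogen end has a bond order of 1.27 for C10-C9 and a bond order of 1.43 for C9-N2.

Next, the travelling hydrogen. The calculation has a charge of 0.13 e on H6 at the reactant end of the path and a charge of 0.12 e on H6 at the transition state. Its destination, C1, shows a charge of -0.08 e on C1 at the reactant end of the path and a charge of 0.00 e on C1 at the transition state.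

On to the energies: unless something else is named, an energy here is an electronic energy at ωB97M-V/def2-TZVP on geometries from B3LYP-D3(BJ)/def2-SVP in the gas phase and a barrier is counted from the reactant at its lowest located minimum. The climb comes out as a barrier of 14.6 kcal/mol above the reactant at its lowest located minimum, in electronic energy at ωB97M-V/def2-TZVP//B3LYP-D3(BJ)/def2-SVP in the gas phase. The step closes on a -28.4 kcal/mol reaction energy between the reactant and the product, each at its lowest located minimum, in electronic energy at ωB97M-V/def2-TZVP//B3LYP-D3(BJ)/def2-SVP in the gas phase.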